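The aldehyde `[O:5]=[CH:8]Cc1cc(F)cc(F)c1` is the same in both reactions, with a methylene and a difluorophenyl ring on its carbonyl carbon C8. The diene differs: `C=CC(=C)F` in the fluoro member and `C=CC(=C)C` in the methyl member. The fluoro member is drawn as `F[C:2]([CH:7]=[CH2:6])=[CH2:9].Fc1cc(F)cc(C[CH:8]=[O:5])c1>>Fc1cc(F)cc(C[C@H:8]2[CH2:6][CH:7]=[C:2](F)[CH2:9][O:5]2)c1`.

C2 carries the fluorine or the methyl group, and it is bonded to C7 and to the methylene end C9. C6-C8 forms at one end of the diene and C9-O5 forms at the other, so a six-membered ring closes. The varied group thus sits next to an atom that gains a bond, and C2 itself gains no new bond.

What should one group do that the other does not? The forecaster reasoned that C2 would be a passive carbon of the diene, and that the group would act through the diene's donor orbital and its inductive pull. It expected the methyl group to raise the diene's occupied orbital and to ease the forming carbon-carbon bond. The forecaster thought that fluorine would pull inductively and leave a poorer donor, so that the barrier would rise. The forecaster concluded that the methyl member would have the lower barrier, and it guessed a figure for the gap.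

Energies are given in electronic energy at ωB97M-V/def2-TZVP//B3LYP-D3(BJ)/def2-SVP in the gas phase and a barrier is counted from the separated molecules, unless something else is named. The blind forecast that the methyl member would have the lower barrier holds: the barrier in electronic energy above the separated molecules at ωB97M-V/def2-TZVP//B3LYP-D3(BJ)/def2-SVP in the gas phase for the fluoro member, 27.7 kcal/mol, is higher than that for the methyl member, 25.7 kcal/mol. As for the size of the gap, the blind forecast of 1.5 kcal/mol for the gap by which the methyl member would lie below the other, both barriers taken in electronic energy above the separated molecules at ωB97M-V/def2-TZVP//B3LYP-D3(BJ)/def2-SVP in the gas phase, came out 0.5 kcal/mol too small, which counts as a hit. In the calculation, the barrier in electronic energy above the separated molecules at ωB97M-V/def2-TZVP//B3LYP-D3(BJ)/def2-SVP in the gas phase of the fluoro member lies 2.0 kcal/mol above that of the methyl member.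

What do the two transition states look like? In each member the reacting atoms form a ring of six, exo. Charges are IAO charges and bond orders are Wiberg bond orders in the IAO basis, at B3LYP-D3(BJ)/def2-SVP. The transition state is central in both members.

The bond beside the varied group is C9-O5, and the one across the ring is C6-C8. With them come the charges on the atoms they join. The two members are about the same in the C6-C8 distance, the C9-O5 distance, the charge on C6, the charge on C8 and the charge on O5, all at the transition state.

One atom remains: C9, the methylene end bonded to C2, which takes up the new bond to oxygen. The charge on C9 at the transition state of the methyl member, -0.13 e, is more positive than that at the transition state of the fluoro member, -0.17 e.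

Where does the step end? In both products C7-C2 rises to a double bond, while C6-C7, C2-C9 and C8-O5 each drop to a single bond. The reaction energy in electronic energy between the separate, relaxed molecules of the two sides at ωB97M-V/def2-TZVP//B3LYP-D3(BJ)/def2-SVP in the gas phase for the fluoro member, -27.7 kcal/mol, is higher than that for the methyl member, -30.0 kcal/mol.

And the two barriers at the level on which the geometries were optimised? The barrier in electronic energy above the separated molecules at B3LYP-D3(BJ)/def2-SVP in the gas phase for the fluoro member, 21.6 kcal/mol, is higher than that for the methyl member, 19.2 kcal/mol.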